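The bonds to be made in `C/[N+:7]([CH2-:8])=[CH:3]/C#N.C[C:4]#[CH:9]>>C[N:7]1[CH2:8][C:4](C)=[CH:9][C@@H:3]1C#N` are two carbon-carbon bonds: C3-C9 forms at one end of a three-atom chain and C8-C4 forms at the other, and no bond is drawn as breaking. One molecule is that chain, with C8, N7 and C3 in a row. N7 carries a methyl group and the plus charge and is double-bonded to C3. C8 is a methylene end with the minus charge, and C3 carries one hydrogen and a cyano group. The other molecule is propyne: C4 carries the methyl group and C9 the hydrogen at the end of the triple bond. In the product C9-C4 becomes a double bond, the double bond from N7 to C3 becomes single, and C3 is a stereocentre. The new ring has five atoms, one of them nitrogen, and the molecule has no formal charges.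

A card (a summary in numbers, counted over reactions of one class) of this reaction's class rests on 39 reactions that we have computed ourselves; each is, as drawn, a 1,3-dipolar cycloaddition of an azomethine ylide to an alkyne; they all pair an azomethine ylide with a terminal alkyne; the card takes, of each reaction, the path that bonds the substituted carbon of the alkyne to an unsubstituted carbon end of the dipole; each holds 7 to 11 non-hydrogen atoms in all. Energies are electronic energies at ωB97M-V/def2-TZVP//B3LYP-D3(BJ)/def2-SVP in the gas phase; a barrier counts from the separated molecules. The card's barriers have a median of -0.1 kcal/mol; eight of ten lie between -2.4 kcal/mol and 1.9 kcal/mol; where a barrier bears a minus sign the saddle point lies below the separated molecules. As an estimate for a member left out, the median of the others has a mean absolute error of 1.7 kcal/mol; for 69% of the members it lies within two kcal/mol. Made without this reaction, the estimate is -0.2 kcal/mol. This reaction's calculated barrier is 5.7 kcal/mol. This reaction's barrier falls over the upper end of the span of eight of ten of the card's barriers. The estimate came out 5.9 kcal/mol too low, a miss larger than the card's mean error of 1.7 kcal/mol. The two forming bonds go by length on the card: the shorter of each reaction with the shorter ones, the longer with the longer; at the saddle point, the shorter forming bond (C8-C4 here) measures 2.39 Å to 2.53 Å in eight of ten of the card's reactions, 2.51 Å by the card's estimate and 2.33 Å in the calculation; the longer forming bond (C3-C9 here) measures 2.51 Å to 2.66 Å in eight of ten of the card's reactions, 2.55 Å by the card's estimate and 2.49 Å in the calculation.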